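Bonds to make and break, reading `O=[C:2]1[CH2:7][C@@:9](c2ccccc2)(c2ccc(Br)cc2)[O:5]1>>O=[C:2]=[O:5].Brc1ccc([C:9](c2ccccc2)=[CH2:7])cc1`: C7-C2 breaks, C9-O5 breaks, C7-C9 rises to a double bond, O5-C2 rises to a double bond. As drawn, from left to right, this step is a loss of carbon dioxide from a beta-lactone ([2+2] cycloreversion to an alkene).

Note to self, start with the reactant, `O=[C:2]1[CH2:7][C@@:9](c2ccccc2)(c2ccc(Br)cc2)[O:5]1`. The ring has four atoms: C2, C7, C9 and O5. C2 is the carbonyl carbon, its exocyclic oxygen unlabelled and drawn with a double bond. C7 is a methylene carbon sitting between C2 and C9, with two hydrogens and nothing else beyond its ring neighbours. O5 is the ring oxygen, linking C2 to C9, so the ester linkage runs through the ring itself. C9 is where the substitution is: it bears O5, C7, a plain phenyl ring and a second phenyl ring with bromine para to the attachment. Those are four different groups, so C9 is a stereocentre, and the drawing gives it a defined configuration.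

All four ring bonds are on the list of changes, and they alternate around the ring: the pair that breaks lie opposite each other, and so do the pair that gain order. Neither aryl ring has a bond on that list, and the bromine stays where it is. The two hydrogens stay on C7. Everything is neutral as drawn, with no formal charge at any atom.

One molecule gives two. One is `O=[C:2]=[O:5]`, carbon dioxide, with C2 now double-bonded to O5 and to the old carbonyl oxygen. The other is the alkene `[CH2:7]=[C:9](c1ccccc1)c1ccc(Br)cc1`, whose new double bond joins a terminal methylene, C7, to C9, which now bears the two aryl rings and is a stereocentre no longer.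

Electronic energies in the gas phase, barriers from the reactant at its lowest located minimum; both levels on geometries from B3LYP-D3(BJ)/def2-SVP. Between M06-2X/def2-TZVP and ωB97M-V/def2-TZVP this step's barrier moves by +0.2 kcal/mol: from 34.6 kcal/mol to 34.8 kcal/mol. Among the 167 steps of its class computed alike the median move is -0.6 kcal/mol; between -1.2 kcal/mol and 0.0 kcal/mol lie eight of ten: this step lies over the upper end of that span. A next step of this class computed alike: its barrier at M06-2X/def2-TZVP plus the class's median, give or take 0.6 kcal/mol, is what to expect at ωB97M-V/def2-TZVP: it held in eight of ten or more of these steps. For this step the sum did not come within the allowance: 34.0 kcal/mol, 0.8 kcal/mol from its barrier at ωB97M-V/def2-TZVP; taken as it is, the barrier at M06-2X/def2-TZVP misses that at ωB97M-V/def2-TZVP by 0.2 kcal/mol; this step is one of the 167 steps counted.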